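We start with what sits on the reacting atoms in the step on the board: `c1csc([C:3]#[N+:9][O-:8])c1.CS[CH:5]=[CH2:2]>>CS[C@@H:5]1[C:3](c2cccs2)=[N:9][O:8][CH2:2]1`. Partner A is `[O-:8][N+:9]#[C:3]c1cccs1`, which bears C3, O8 and N9, and partner B is `[CH2:2]=[CH:5]SC`, which bears C2 and C5. In partner A, C3 carries a thiophene ring, joined through the ring carbon next to sulfur, and the chain runs on from C3 through N9 to O8, with a formal plus on N9 and a formal minus on O8. In partner B, C5 carries a methylthio group, and C2 is a methylene end. The step drawn here, read from left to right, is a 1,3-dipolar cycloaddition of a nitrile oxide to an alkene.

Now let us count what the drawing asks for. Two bonds form, C3-C5 and O8-C2, and a five-membered ring closes through C3, N9, O8, C2 and C5. C5-C2 drops to a single bond. C3-N9 goes from the triple bond on the left to the double bond on the right. Nothing is drawn as breaking. C3 keeps its thiophene ring and C5 its methylthio group, so these two groups end up on neighbouring ring atoms. That leaves us several open questions: how many stages does the path take, what do the new bonds look like at the saddle point, which partner gives electrons, how high is the climb, and where does the step end?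

Take the stages. The path has a single stage. The optimised saddle point has 2.20 Å for C3-C5 and 2.22 Å for O8-C2 at the transition state. We set these beside the ring of the product, which has C3-C5 measuring 1.51 Å at the product end of the path and O8-C2 measuring 1.44 Å.

We need a measure for the bonds next: the bond orders are of Wiberg's kind, in the IAO basis and the charges are IAO charges, at B3LYP-D3(BJ)/def2-SVP. How far has each new bond come? C3-C5 stands at 31% of its change in bond order at the transition state, and O8-C2 stands at 28% of its change in bond order. At the transition state, C3-C5 and O8-C2 are about equally far along, because the bond order of C3-C5 at the transition state, 0.31, and that of O8-C2, 0.27, are about the same. The two forming bonds have made 30% of their change in bond order on average at the transition state, and the saddle point is early.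

What of the bonds already drawn on the left? The calculation has C3-N9 with a bond order of 2.01 at the transition state, C5-C2 with a bond order of 1.60 and O8-N9 with a bond order of 1.39.

Which partner gives electrons? Partner B has given up 0.06 e of charge at the transition state, and partner A has taken up 0.06 e of charge at the transition state.

For the energies we now need a convention: unless the sentence names something else, read every energy as electronic energy at ωB97M-V/def2-TZVP on geometries from B3LYP-D3(BJ)/def2-SVP in the gas phase and every barrier as measured from the separated molecules. How high is the climb? In the calculation, with the saddle point and the minima on both sides kept as optimised at B3LYP-D3(BJ)/def2-SVP, the barrier in electronic energy above the separated molecules in the gas phase comes to 11.0 kcal/mol at B3LYP-D3(BJ)/def2-SVP, 17.7 kcal/mol at B3LYP/6-31G(d), 14.0 kcal/mol at PBE0-D3(BJ)/def2-TZVP, 15.4 kcal/mol at ωB97X-D/def2-SVP and 15.7 kcal/mol at ωB97M-V/def2-TZVP. Where does the step end? The calculation arrives at a -49.2 kcal/mol reaction energy between the separate, relaxed molecules of the two sides, in electronic energy at ωB97M-V/def2-TZVP//B3LYP-D3(BJ)/def2-SVP in the gas phase.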